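The bonds to make and to unmake here can be read off the atom labels in `C[C:7]#[N+:3][O-:8].CCS(=O)(=O)[C:2]#[N:4]>>CCS(=O)(=O)[c:2]1[o:8][n:3][c:7](C)[n:4]1`.

As drawn, from left to right, this step is a 1,3-dipolar cycloaddition of a nitrile oxide to a nitrile.

The nitrile oxide is `C[C:7]#[N+:3][O-:8]`. Its working part is the line of three atoms C7, N3 and O8. C7 carries a methyl group and a triple bond to N3. N3 carries the formal plus charge and a single bond to O8, and O8 carries the formal minus charge and has no other neighbour.

The nitrile is `CCS(=O)(=O)[C:2]#[N:4]`. Its working part is the triple bond N4-C2. C2 carries the sulfur of an ethylsulfonyl group, with that sulfur's two oxygens and its ethyl chain, and N4 is the bare end of the molecule, with no substituent on it.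

Two bonds form. C7-N4 forms between the carbon end of the nitrile oxide and the nitrogen of the nitrile. O8-C2 forms between the oxygen end of the nitrile oxide and the carbon of the nitrile. The pairing as drawn is therefore carbon to nitrogen and oxygen to carbon. Each of the two triple bonds gives way as well: C7-N3 drops to a double bond, and N4-C2 drops to a double bond. No bond to the methyl group or to the ethylsulfonyl group is on the list of changes, and no atom of either reactant is lost.

The product `CCS(=O)(=O)[c:2]1[n:4][c:7](C)[n:3][o:8]1` is new by its five-membered ring, made of one oxygen, two nitrogens and two carbons, which runs O8, N3, C7, N4, C2 and carries no formal charges as drawn. C7 now bears the methyl group in that ring, and C2 bears the ethylsulfonyl group.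

B3LYP-D3(BJ)/def2-SVP for energies, geometries and harmonic frequencies alike, ideal gases at 298.15 K and 1 atm each; in this class two molecules meet at the saddle point, and barriers count from the separated molecules.

The Gibbs free energy of activation is the electronic barrier plus the changes in zero-point energy and thermal enthalpy, plus the entropy term, which is minus the temperature times the change in entropy.

The barrier goes from 4.1 kcal/mol in electronic energy to 16.5 kcal/mol in free energy: by +12.4 kcal/mol.

The entropy term alone comes to +12.0 kcal/mol: at the saddle point two molecules move as one unit, and free motion has turned into vibration.

Four in five of 56 counted reactions of the class show a correction from +11.7 kcal/mol to +13.6 kcal/mol, median +12.7 kcal/mol; here it lies inside that range.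

A margin of 1.0 kcal/mol around the electronic barrier plus 12.7 kcal/mol took in at least four in five of these reactions: keep it for a further reaction.

For this reaction the sum is 16.8 kcal/mol, the computed barrier 16.5 kcal/mol: a gap of 0.3 kcal/mol, inside the margin.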